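In `C[C@@H:7]1[CH:2]=[C:1](c2cccc([N+](=O)[O-])c2)[CH2:4][C:5]1=[O:6]` the ketone carbon C5 carries O6 and stands in a five-membered ring of carbon atoms. One neighbour of C5 is C7, a ring carbon that bears a methyl group and one hydrogen and is a stereocentre as drawn. The other neighbour of C5 is C4, a methylene carbon. The remaining two ring atoms are C2 and C1, joined by the ring's drawn double bond. C2 holds one hydrogen, and C1 holds a phenyl ring whose nitro group stands meta to the ring carbon bonded to C1. Each neighbour of C5 is also bonded to one end of that double bond: C7 to C2, and C4 to C1. The step is drawn as `C[C@@H:7]1[CH:2]=[C:1](c2cccc([N+](=O)[O-])c2)[CH2:4][C:5]1=[O:6]>>C/[CH:7]=[CH:2]\[C:1](c1cccc([N+](=O)[O-])c1)=[CH2:4].[C-:5]#[O+:6]`. On the right stand two species, the diene `[CH2:4]=[C:1](/[CH:2]=[CH:7]\C)c1cccc([N+](=O)[O-])c1` and carbon monoxide `[C-:5]#[O+:6]`. Reading from left to right, C5 parts from both of its ring neighbours, so two bonds break, C7-C5 and C4-C5, and the ring is gone. No bond forms between atoms that were unbonded on the left. C7-C2 rises to a double bond. C1-C4 rises to a double bond. C2-C1 drops to a single bond. The four carbons C7, C2, C1 and C4 now make an open chain with a methylene end at C4, the methyl group on C7 and the phenyl ring on C1. The double bond at C7 is drawn with the methyl group and C1 cis, and C7 is a stereocentre no longer. C5 and O6 leave as one unit, drawn with a formal negative charge on carbon and a formal positive charge on oxygen. No bond of the phenyl ring or of the nitro group changes as drawn.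

No structure was relaxed in a solvent: each number there rests on single points at the gas-phase geometries and is set against the gas phase; energies are electronic, at B3LYP-D3(BJ)/def2-SVP, the barrier counted from the minimum at the reactant end of the path; 0.5 kcal/mol or less counts as about the same. For the step from the ketone to the diene and carbon monoxide, the calculation gives a barrier of 57.7 kcal/mol in the gas phase. For acetonitrile, the conductor-like model raises the barrier by 2.4 kcal/mol; SMD raises it by 3.8 kcal/mol. For toluene, the conductor-like model raises the barrier by 1.3 kcal/mol; SMD raises it by 2.7 kcal/mol. Of the two solvents in the conductor-like model, acetonitrile gives the higher barrier, by 1.1 kcal/mol. The charges are IAO charges. The labelled atoms are the ring carbons C1, C2, C4, C5 and C7 and the oxygen O6: at them C7-C5 and C4-C5 break, C7-C2 and C1-C4 rise to double bonds, C2-C1 drops to a single bond, and C5-O6 rises to a triple bond. Signs aside, the labelled atoms bear 0.42 e less charge at the transition state than at the reactant end of the path. In every 100 steps computed alike whose labelled atoms bear over 0.10 e less charge, signs aside, at the transition state, acetonitrile in the conductor-like model lowers the barrier in 31, raises it in 34 and leaves it about the same in 35: this step belongs to the 34 with the higher barrier; in SMD acetonitrile raises this step's barrier.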